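The bonds to be made and broken can be read from `C/[CH:5]=[CH:2]/[CH:6]=[CH:4]\[C:3](Cl)=[C:7]=O>>C[C@H:5]1[CH:2]=[CH:6][CH:4]=[C:3](Cl)[C:7]1=O`. One sigma bond has to be made, C7-C5, and no bond of the chain is drawn as breaking. The reactant is an open-chain ketene: C7 carries the oxygen and is doubly bonded to C3, and from C3 a chain runs through C4, C6 and C2 to C5, with double bonds at C4-C6 and C2-C5. C3, next to the ketene carbon C7, bears a chlorine atom, and C5, the end of the chain, bears a methyl group and a hydrogen. As C7-C5 closes, C7-C3, C4-C6 and C2-C5 each drop to a single bond, while C3-C4 and C6-C2 each rise to a double bond. The product is a cyclic ketone whose ring holds six carbon atoms. In it C5 is a saturated stereocentre joined to C7, now the carbonyl carbon of the ring.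

The numbers of 33 reactions of our own computing, each, as drawn, a six-electron ring closure of a dienylketene to a cyclohexa-2,4-dienone, stand together on a card (a summary in numbers, counted over reactions of one class) of this reaction's class; all of them start from a dienylketene with an (E) methyl group on the diene's end carbon and a group on the ketene's outer carbon. All energies here are electronic, at ωB97M-V/def2-TZVP//B3LYP-D3(BJ)/def2-SVP in the gas phase, and a barrier is measured from the minimum at the reactant end of the path. The card's barriers have a median of 8.9 kcal/mol; eight of ten lie between 4.7 kcal/mol and 10.9 kcal/mol. As an estimate for a member left out, the median of the others has a mean absolute error of 1.6 kcal/mol; for 67% of the members it lies within two kcal/mol. The card's estimate for this reaction, made without it, comes to 9.0 kcal/mol. This reaction's barrier from the calculation itself is 5.8 kcal/mol. This reaction's barrier falls inside the span of eight of ten of the card's barriers. Estimate and calculation lie 3.2 kcal/mol apart, the estimate too high; on the mean the card errs by 1.6 kcal/mol, so this miss is the larger. At the saddle point, eight of ten of the card's reactions show C7-C5 at 2.16 Å to 2.32 Å; estimate 2.23 Å, calculation 2.29 Å.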